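`FC(F)[C:7]#[N+:5][S-:1].C1C[C:8](=[O:4])C1`

Two bonds have to be made, C7-C8 and S1-O4, and you can read both off the drawing: `FC(F)[C:7]#[N+:5][S-:1].C1C[C:8](=[O:4])C1>>FC(F)[C:7]1=[N:5][S:1][O:4][C:8]12CCC2`. Does anything have to break? Nothing comes apart outright. C8-O4 drops to a single bond, and C7-N5, drawn triple on the left, stands double on the right. What do you end up with? A five-membered ring that shares one carbon with the four-membered ring of the ketone. The difluoromethyl group stays on C7, and the formal charges on N5 and S1 are gone.

The step drawn here, read from left to right, is a 1,3-dipolar cycloaddition of a nitrile sulfide to a carbonyl group. This way round is one of two ways in which these two partners could add; calculation alone does not settle which way such partners take in an experiment.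

The saddle point and the minima on both sides were optimised at B3LYP-D3(BJ)/def2-SVP in the gas phase. Every other level you meet today is a single-point energy on those structures. So you have two questions. How high is the barrier of this step? And how far does that number differ from level to level?

One convention comes in here: what follows is electronic energy at B3LYP-D3(BJ)/def2-SVP in the gas phase, with each barrier counted from the separated molecules, wherever nothing else is named. The calculation gives a 12.0 kcal/mol barrier above the separated molecules, in electronic energy at B3LYP-D3(BJ)/def2-SVP in the gas phase. Between the two sides of the step you get a reaction energy of -22.3 kcal/mol between the separate, relaxed molecules of the two sides, in electronic energy at B3LYP-D3(BJ)/def2-SVP in the gas phase.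

Which level comes next? Take B3LYP-D3(BJ)/def2-TZVP, where the basis set alone is changed. Here the step has a 16.7 kcal/mol barrier above the separated molecules, in electronic energy at B3LYP-D3(BJ)/def2-TZVP//B3LYP-D3(BJ)/def2-SVP in the gas phase. Its two sides are separated by a reaction energy of -21.1 kcal/mol between the separate, relaxed molecules of the two sides, in electronic energy at B3LYP-D3(BJ)/def2-TZVP//B3LYP-D3(BJ)/def2-SVP in the gas phase. With B3LYP-D3(BJ)/def2-SVP as the reference, B3LYP-D3(BJ)/def2-TZVP//B3LYP-D3(BJ)/def2-SVP gives a barrier, counted from the separated molecules, that is 4.7 kcal/mol higher, in electronic energy in the gas phase.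

Now take B3LYP/6-31G(d). The step has a 19.8 kcal/mol barrier above the separated molecules, in electronic energy at B3LYP/6-31G(d)//B3LYP-D3(BJ)/def2-SVP in the gas phase. For its two sides you find a reaction energy of -15.2 kcal/mol between the separate, relaxed molecules of the two sides, in electronic energy at B3LYP/6-31G(d)//B3LYP-D3(BJ)/def2-SVP in the gas phase. With B3LYP-D3(BJ)/def2-SVP as the reference, B3LYP/6-31G(d)//B3LYP-D3(BJ)/def2-SVP gives a barrier, counted from the separated molecules, that is 7.8 kcal/mol higher, in electronic energy in the gas phase.

What about a different functional? Start with ωB97X-D/def2-SVP, on the basis set of the reference. The step has a 16.4 kcal/mol barrier above the separated molecules, in electronic energy at ωB97X-D/def2-SVP//B3LYP-D3(BJ)/def2-SVP in the gas phase. Its two sides show a reaction energy of -26.7 kcal/mol between the separate, relaxed molecules of the two sides, in electronic energy at ωB97X-D/def2-SVP//B3LYP-D3(BJ)/def2-SVP in the gas phase. With B3LYP-D3(BJ)/def2-SVP as the reference, ωB97X-D/def2-SVP//B3LYP-D3(BJ)/def2-SVP gives a barrier, counted from the separated molecules, that is 4.4 kcal/mol higher, in electronic energy in the gas phase.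

One level remains: ωB97X-D/6-311+G(d,p), the same functional on another basis set. Here you read a 19.2 kcal/mol barrier above the separated molecules, in electronic energy at ωB97X-D/6-311+G(d,p)//B3LYP-D3(BJ)/def2-SVP in the gas phase. The two sides come with a reaction energy of -22.8 kcal/mol between the separate, relaxed molecules of the two sides, in electronic energy at ωB97X-D/6-311+G(d,p)//B3LYP-D3(BJ)/def2-SVP in the gas phase. With B3LYP-D3(BJ)/def2-SVP as the reference, ωB97X-D/6-311+G(d,p)//B3LYP-D3(BJ)/def2-SVP gives a barrier, counted from the separated molecules, that is 7.2 kcal/mol higher, in electronic energy in the gas phase. Outside that comparison, for steps of this kind the more reliable ωB97M-V/def2-TZVP puts the reaction energy about 9 kcal/mol lower than ωB97X-D/6-311+G(d,p) does, which would make it about -32 kcal/mol for this step. ωB97M-V/def2-TZVP also gives this step a barrier of 18.1 kcal/mol, though there it is not clearly the better level.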